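`CN(C)C(=O)[CH:6]=[N+:7]=[N-:9].CCO[C:5]#[CH:8]>>CCO[C:5]1=[CH:8][C@@H:6](C(=O)N(C)C)[N:7]=[N:9]1`

`[CH2:6]=[N+:7]=[N-:9].CCO[C:5]#[CH:8]>>CCO[C:5]1=[CH:8][CH2:6][N:7]=[N:9]1`

Read from left to right, both reactions drawn here are of one class: each is a 1,3-dipolar cycloaddition of a diazo compound to an alkyne.

The single change between the two structures stands on C6: the dimethylcarbamoyl member bears a dimethylcarbamoyl group on that carbon, and the hydrogen member bears a hydrogen in its place. In the dimethylcarbamoyl member, C6 keeps one further hydrogen and is bonded to the carbonyl carbon of an amide whose nitrogen carries two methyl groups; the diazo compound of the hydrogen member is diazomethane. In both, C6 is joined to N7, the central nitrogen with the formal positive charge, and N7 to N9, the terminal nitrogen with the formal negative charge. The partner is the same in both members: ethoxyacetylene, whose triple bond C8-C5 has the ethoxy group on C5 and a hydrogen on C8. In each reaction two bonds form, C6-C8 and N9-C5, and no bond breaks outright as drawn; C6-N7 drops to a single bond and C8-C5 drops to a double bond. The changed group stands on an atom that gains a bond. Each product is a five-membered ring of C5, C8, C6, N7 and N9, with C8-C5 and N7-N9 drawn as double bonds; C6 is the ring's one saturated atom, bearing two hydrogens in the hydrogen member's product and a hydrogen and the dimethylcarbamoyl group in the dimethylcarbamoyl member's.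

The geometries come from B3LYP-D3(BJ)/def2-SVP for both levels; the zero of both barriers is the separated molecules; gaps of 1.0 kcal/mol or less are left uncalled; every barrier below is an electronic energy in the gas phase.

The dimethylcarbamoyl member's barrier stands at 16.5 kcal/mol and the hydrogen member's at 14.0 kcal/mol at B3LYP-D3(BJ)/def2-SVP; between the two lies a gap of 2.5 kcal/mol, the hydrogen member being the lower.

At B3LYP-D3(BJ)/def2-TZVP, the dimethylcarbamoyl member has a barrier of 19.8 kcal/mol and the hydrogen member one of 16.4 kcal/mol; the hydrogen member's is the lower by 3.4 kcal/mol.

Set against B3LYP-D3(BJ)/def2-SVP, B3LYP-D3(BJ)/def2-TZVP moves the dimethylcarbamoyl member's barrier by +3.3 kcal/mol and the hydrogen member's by +2.4 kcal/mol; the gap, the hydrogen member's barrier less the dimethylcarbamoyl member's, goes from -2.5 kcal/mol to -3.4 kcal/mol: a move of 0.9 kcal/mol.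

Taking the counted pairs of the class together, 327 pairs of 313 reactions, the same change of level moves a barrier by 2.4 kcal/mol in the median and a pair's gap by 0.4 kcal/mol, sizes without sign; eight of ten gaps move by 1.0 kcal/mol or less; among the 226 pairs with a called gap at B3LYP-D3(BJ)/def2-SVP the order is the same at B3LYP-D3(BJ)/def2-TZVP for 201, the other way round for 1 and too close to call for 24; this pair is among those counted.

With a further pair of the class in view, the gap at B3LYP-D3(BJ)/def2-TZVP is usually found within 1.0 kcal/mol of the gap at B3LYP-D3(BJ)/def2-SVP; the barriers themselves move at least twice as far: 2.4 kcal/mol in the median against 0.4 kcal/mol; how true either level is lies outside these numbers.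

For this pair the gap's move is 0.9 kcal/mol: within the 1.0 kcal/mol that covers eight cases of ten; and the order stands: the lower barrier is the hydrogen member's at B3LYP-D3(BJ)/def2-SVP and at B3LYP-D3(BJ)/def2-TZVP.

How often such an estimate holds was counted on some computed cases of the class; for further cases it may hold less often.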